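Bonds to make and break in `c1ccc([N+:5](=[CH2:8])[O-:2])cc1.C[C:3]#[C:9]Br>>C[C:3]1=[C:9](Br)[CH2:8][N:5](c2ccccc2)[O:2]1`: by label, C8-C9 and O2-C3 are the two to make, and no bond breaks outright. As drawn, from left to right, this step is a 1,3-dipolar cycloaddition of a nitrone to an alkyne.

The nitrone is `[CH2:8]=[N+:5]([O-:2])c1ccccc1`. N5 carries the formal plus charge and a phenyl ring, and it is double-bonded to C8, a methylene end with two hydrogens and no other substituent. N5 is also single-bonded to O2, which carries the formal minus charge. The reacting chain of this molecule is C8, N5 and O2, with the phenyl ring on its middle atom.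

The alkyne is `C[C:3]#[C:9]Br`, with two different ends and no hydrogen on either alkyne carbon. C3 bears a methyl group, C9 bears a bromine atom, and the two are joined by a triple bond.

The two ends of the nitrone chain meet the two alkyne carbons: C8 bonds to the bromine-bearing C9, and O2 bonds to the methyl-bearing C3. C8-N5 drops to a single bond. C9-C3 is a double bond in the product. N5-O2 is drawn single on both sides of the arrow. At the saddle point the reacting atoms form a ring of five atoms.

New in `C[C:3]1=[C:9](Br)[CH2:8][N:5](c2ccccc2)[O:2]1` is a neutral ring of five atoms with one carbon-carbon double bond in it. C3 now bears its methyl group and O2, C9 bears bromine and C8, and N5 bears phenyl, C8 and O2, with the formal charges gone.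

The geometries come from B3LYP-D3(BJ)/def2-SVP; the barriers, electronic energies in the gas phase, count from the separated molecules. 11.0 kcal/mol at M06-2X/def2-TZVP, 9.5 kcal/mol at ωB97M-V/def2-TZVP: this step's barrier moves by -1.5 kcal/mol between the two. That move has a median of -1.2 kcal/mol in its class (194 steps computed alike) and runs from -1.9 kcal/mol to -0.8 kcal/mol in eight of ten: this step lies inside that span. The barrier at M06-2X/def2-TZVP with the class's median added came within 0.7 kcal/mol of the barrier at ωB97M-V/def2-TZVP in eight of ten or more of these steps: allow for as much on a next step of the class. Held against this step: the sum, 9.8 kcal/mol, lies 0.3 kcal/mol from the barrier at ωB97M-V/def2-TZVP, 9.5 kcal/mol: inside the allowance.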